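A: Start with the bonds. In `C=C[CH2:5][CH2:7][N+:2](C)(C)[O-:6]` the oxide oxygen O6 sits on N2, and N2 is joined to C7, which is joined to C5, the carbon that carries H5. For the step to go, H5-O6 forms, H5-C5 breaks and C7-N2 breaks.

B: And C5-C7?

A: C5-C7 rises to a double bond. The carbon fragment leaves as `C=C[CH:5]=[CH2:7]` and the nitrogen fragment, now carrying the former H5 on O6, leaves as `CN(C)O`.

B: Written as one step, then: `C=C[CH2:5][CH2:7][N+:2](C)(C)[O-:6]>>C=C[CH:5]=[CH2:7].C[N:2](C)[OH:6]`. The formal charges on N2 and O6 are gone in the products. What I want to ask is how high the saddle point lies. And when somebody quotes "the barrier" for it, which number is meant?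

A: A convention has to come before any number. Here the level is ωB97M-V/def2-TZVP//B3LYP-D3(BJ)/def2-SVP in the gas phase and the energies are given in electronic energy, unless something else is named; a barrier is counted from the reactant at its lowest located minimum.

B: Good. What does the climb come out as under that convention?

A: The calculation finds a 24.1 kcal/mol barrier in electronic energy above the reactant at its lowest located minimum at ωB97M-V/def2-TZVP//B3LYP-D3(BJ)/def2-SVP in the gas phase.

B: The geometries come from another level than the energy. What does the same saddle point give when the energy is taken at other levels on those same geometries?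

A: Side by side: keeping the structures of the saddle point and of the minima on both sides as B3LYP-D3(BJ)/def2-SVP gave them, the barrier in electronic energy above the reactant at its lowest located minimum in the gas phase is 16.0 kcal/mol at B3LYP-D3(BJ)/def2-SVP, 19.7 kcal/mol at B3LYP-D3(BJ)/def2-TZVP, 24.4 kcal/mol at M06-2X/6-311+G(d,p), 23.8 kcal/mol at ωB97X-D/6-311+G(d,p) and 24.1 kcal/mol at ωB97M-V/def2-TZVP.

B: Five numbers for one saddle point, each of them correct for what it names. Take the geometry's own level as the reference. How does each other level stand against it? Begin with the same functional.

A: There, set against B3LYP-D3(BJ)/def2-SVP, B3LYP-D3(BJ)/def2-TZVP//B3LYP-D3(BJ)/def2-SVP raises the barrier, counted from the reactant at its lowest located minimum, by 3.7 kcal/mol, both in electronic energy in the gas phase.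

B: And the two other functionals that have a shift of their own?

A: For one of them, set against B3LYP-D3(BJ)/def2-SVP, M06-2X/6-311+G(d,p)//B3LYP-D3(BJ)/def2-SVP raises the barrier, counted from the reactant at its lowest located minimum, by 8.4 kcal/mol, both in electronic energy in the gas phase.

B: The other?

A: In that case, set against B3LYP-D3(BJ)/def2-SVP, ωB97X-D/6-311+G(d,p)//B3LYP-D3(BJ)/def2-SVP raises the barrier, counted from the reactant at its lowest located minimum, by 7.8 kcal/mol, both in electronic energy in the gas phase.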